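Look at what sits on the reacting atoms in this reaction: `[H]/[N:3]=[CH:7]/OO.C[CH2:2][CH3:4]>>C[CH:2]=[CH2:4].OO[CH2:7][NH2:3]`. A carbon-hydrogen bond forms, a hydrogen-nitrogen bond forms, two carbon-hydrogen bonds break, a carbon-carbon single bond becomes a double bond and a carbon-nitrogen double bond becomes a single bond: this step and the other members of its class, steps that start from two molecules, taken from a public data set and computed anew, share this pattern of bonds. For the class it counts which bonds change and which of them share an atom, nothing else in the molecules; no member has more than 9 non-hydrogen atoms. What do you have on the left? One molecule is an imine: N3 carries one hydrogen and is double-bonded to C7, and C7 bears one hydrogen and a hydroperoxy group. The other is propane. Its central carbon, C2, bears a methyl group, one further hydrogen and H2, and next to it stands the end carbon C4, with two further hydrogens and H4. Which hydrogens change partners? C2-H2 breaks and H2-C7 forms; C4-H4 breaks and H4-N3 forms. Between the heavy atoms, C2-C4 rises to a double bond and C7-N3 drops to a single bond. And the shape at the saddle point? There C2, H2, C7, N3, H4 and C4 form a ring of six atoms. What is new on the right? Propene, whose C2 now bears the methyl group and one hydrogen while C4 is a methylene end, and a saturated molecule in which C7 bears two hydrogens and the hydroperoxy group and N3 is an amino nitrogen with two hydrogens. Counted from the separated molecules: electronic energies, gas phase, geometries from B3LYP-D3(BJ)/def2-SVP throughout. 57.1 kcal/mol at M06-2X/def2-TZVP, 58.7 kcal/mol at ωB97M-V/def2-TZVP: this step's barrier moves by +1.6 kcal/mol between the two. Of its class 54 steps are computed alike: for them that move has a median of +1.1 kcal/mol, and eight of ten lie between +0.3 kcal/mol and +1.8 kcal/mol: this step lies inside that span. For a next step of this class computed alike, add the class's median to its barrier at M06-2X/def2-TZVP and allow 0.8 kcal/mol either way for the barrier at ωB97M-V/def2-TZVP: eight of ten or more of the counted steps lay inside. Left as it stands, this step's 57.1 kcal/mol at M06-2X/def2-TZVP lies 1.6 kcal/mol from its barrier at ωB97M-V/def2-TZVP; once the median is added the distance is 0.5 kcal/mol (the sum: 58.2 kcal/mol): within the allowance. This step is one of the 54 steps counted.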